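`C/[N:7]=[CH:8]/[C:5]([N+](=O)[O-])=[CH:1]\[O:2][C:4](C)=O>>C[N:7](/[CH:8]=[C:5](/[N+](=O)[O-])[CH:1]=[O:2])[C:4](C)=O`

`COC[C:5](/[CH:8]=[N:7]/C)=[CH:1]/[O:2][C:4](C)=O>>COC/[C:5](=[CH:8]/[N:7](C)[C:4](C)=O)[CH:1]=[O:2]`

Taken from left to right as drawn, each of the two reactions is a 1,5-shift of an acyl group from oxygen to nitrogen.

One group separates the two members: the nitro member has a nitro group on C5 where the methoxymethyl member has a methoxymethyl group. On the left-hand side each member is an open chain: a methyl group on N7, N7 double-bonded to C8, C8 bonded to C5, C5 double-bonded to C1, and C1 bonded to O2, which bears the acetyl group through its carbonyl carbon C4. That makes the left-hand side an imine at one end and an enol acetate at the other. On the right-hand side each member has an amide at one end and an aldehyde at the other: N7 holds the methyl group and the acetyl group, and C1 with O2 is the aldehyde. The new bond is N7-C4; the O2-C4 bond is lost. C8-C5 and C1-O2 each rise to a double bond, while N7-C8 and C5-C1 each drop to a single bond. The changed group stands on C5 on both sides. C5 is itself an atom whose bonds change, and it stands two bonds away from N7 and two bonds away from O2, the two atoms that bond to C4 on the two sides.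

Neither kind of energy has structures of its own: structures and harmonic frequencies are those of B3LYP-D3(BJ)/def2-SVP; one definition serves both members: right-hand side less left-hand side, taken between the reactant and the product, each at its lowest located minimum; neither the level nor the medium changes: each number is a reaction energy at B3LYP-D3(BJ)/def2-SVP in the gas phase; which member has the lower, that is the more negative, reaction energy is said only for differences above 1.0 kcal/mol; free energy is meant at 298.15 K, with each molecule as an ideal gas at 1 atm.

The nitro member has a reaction energy of -14.1 kcal/mol in electronic energy, the methoxymethyl member one of -9.2 kcal/mol, so that the nitro member lies 4.9 kcal/mol lower.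

The nitro member's reaction energy in free energy amounts to -13.1 kcal/mol, the methoxymethyl member's to -7.4 kcal/mol: the nitro member is lower in reaction energy by 5.7 kcal/mol.

On paper, the methoxymethyl member's reaction forwards and the nitro member's backwards add up to an exchange, whose energy is the methoxymethyl member's reaction energy less the nitro member's.

The step from electronic energy to free energy changes the reaction energy of the nitro member by +1.0 kcal/mol and that of the methoxymethyl member by +1.8 kcal/mol; the difference between the two changes by 0.8 kcal/mol, from +4.9 kcal/mol to +5.7 kcal/mol.

For this class the count runs over 169 pairs, which draw on 148 reactions: 0.6 kcal/mol is the median size of a difference's change, 1.5 kcal/mol that of a reaction energy's shift; in eight pairs out of ten the change is 1.1 kcal/mol or less; a lower member is named in electronic energy in 108 pairs; in free energy that member stays lower in 98, gives way in none, and the call is too close in 10; the pairs counted for the class include this pair.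

In the case of one more pair from this class, carry the difference in electronic energy over unchanged; eight times out of ten the difference in free energy lies within 1.1 kcal/mol of that; the lower member stays the lower in 98 of 108 pairs that can be ranked; for a single reaction energy the median shift is 1.5 kcal/mol: at least twice a difference's 0.6 kcal/mol; the counts compare one setting with the other and give no verdict on the harmonic treatment.

The rule, applied to this pair, misses by 0.8 kcal/mol, within the 1.1 kcal/mol allowed; the ranking is the same both times: the nitro member lies lower in electronic energy and in free energy.

How often such an estimate holds was counted on some computed cases of the class; for further cases it may hold less often.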